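Read the drawing from its ends: in `C/[CH:3]=[N:1]\[CH:7]=[CH:6]\C>>C[CH:3]1[N:1]=[CH:7][CH:6]1C`, a methyl group sits on C3 and another sits on C6. In this step, as in every member of its class, a carbon-carbon bond forms, a carbon-nitrogen single bond becomes a double bond, a carbon-carbon double bond becomes a single bond and a carbon-nitrogen double bond becomes a single bond; the members are steps that start from one molecule, all from a public data set and recomputed here. In the steps of one class the same bonds change and the same ones share an atom; the members have at most 10 non-hydrogen atoms.

The starting molecule `C/[CH:3]=[N:1]\[CH:7]=[CH:6]\C` is an open chain of six heavy atoms, five of them carbon, and the one nitrogen, N1, stands inside the chain between C3 and C7. Each of C3, C7 and C6 carries one hydrogen. There are two double bonds in the chain, one between C3 and N1 and one between C7 and C6, and a single bond, C7-N1, links them. C3 and C6 are the carbons that bear the methyl groups, and they are the two atoms that become joined. C3-C6 forms. C7-C6 drops to a single bond. C3-N1 drops to a single bond. C7-N1 rises to a double bond. At the saddle point the reacting atoms form a ring of four atoms. New in the product `C[CH:6]1[CH:7]=[N:1][CH:3]1C` is a four-membered ring of three carbons and one nitrogen, in which C3 and C6 are neighbours, each bearing a methyl group and one hydrogen, and C7 bears one hydrogen.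

The geometries come from B3LYP-D3(BJ)/def2-SVP; the barriers, electronic energies in the gas phase, count from the minimum at the reactant end of the path. 43.4 kcal/mol at M06-2X/def2-TZVP, 41.7 kcal/mol at ωB97M-V/def2-TZVP: this step's barrier moves by -1.7 kcal/mol between the two. That move has a median of -2.1 kcal/mol in its class (289 steps computed alike) and runs from -2.8 kcal/mol to -1.5 kcal/mol in eight of ten: this step lies inside that span. The barrier at ωB97M-V/def2-TZVP of a next step computed alike is estimated by its barrier at M06-2X/def2-TZVP with the class's median added, give or take 0.7 kcal/mol: of the steps counted, eight of ten or more bear that out. Taken as it is, this step's barrier at M06-2X/def2-TZVP misses the one at ωB97M-V/def2-TZVP by 1.7 kcal/mol; once the median is added the distance is 0.4 kcal/mol (the sum: 41.3 kcal/mol): within the allowance. This step is one of the 289 steps counted.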